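What did the forecaster have in hand, and what was kept from it? It had the two drawn structures, `N/[CH:3]=[CH:7]/[C:6](=[O:2])[O:9]O` going to `N[CH:3]([O:9]O)[CH:7]=[C:6]=[O:2]`, and the list of bonds that change. It had no geometry, no energy, no number of any kind.

The structures themselves tell a short story. O9, the oxygen that links the acyl carbon C6 to the hydroxyl oxygen, leaves C6 and ends up on C3, the carbon that carries the amino group. C6-O9 breaks and C3-O9 forms. C7 lies between C3 and C6, so the reacting atoms C3, C7, C6 and O9 close a ring of four atoms at the transition state. In the drawn product C6 is doubly bonded both to C7 and to O2, and C3-C7 has dropped from a double to a single bond.

How would somebody reason from that alone? The forecaster reasoned that a shift of an oxygen across so small a ring should cost a great deal of energy. It thought that the amino group could push electrons toward C7 and C6, and that this push would help to expel O9 from C6. The forecaster argued that C3 would then be ready to catch the departing oxygen, so that the cost should come out below that of an unassisted shift. The forecaster judged the product to be much higher in energy than the reactant, and it concluded that the transition state should be late. Both partial bonds were expected to be long, and the forming one was expected to be the shorter of the two.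

What has to be known first? The geometry of the saddle point. Is it a true one, and does it move the right atoms? The optimised structure has a single imaginary frequency of 331i cm-1. Within that mode, of the stretching of the two forming and breaking bonds in the imaginary mode, C3-O9 makes up 47%, and of the stretching of the two forming and breaking bonds in the imaginary mode, C6-O9 makes up 53%.

How long is the forming bond there? The calculation finds C3-O9 measuring 1.82 Å at the transition state, to be set beside C3-O9 measuring 1.44 Å at the product end of the path. On this distance, the blind forecast of 1.90 Å for C3-O9 at the transition state was 0.08 Å too long, which counts as a hit.

And the breaking bond? It starts with C6-O9 measuring 1.37 Å at the reactant end of the path, and the saddle point shows C6-O9 measuring 1.75 Å at the transition state. The forecast of 1.98 Å for C6-O9 was 0.23 Å too long. The guess that the forming bond would be the shorter of the two does not hold.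

Lengths alone do not tell how much bonding is left, and a second measure is needed. A word on its definition: the bond orders are of Wiberg's kind, in the IAO basis and the charges are IAO charges, at B3LYP-D3(BJ)/def2-SVP. The saddle point carries a bond order of 0.46 for C3-O9 at the transition state and a bond order of 0.48 for C6-O9. Counted as progress, C3-O9 has covered 52% of the way to its product bond order, and C6-O9 has covered 55% of the way to its product bond order. Over the whole course, along the path C6-O9 and C3-O9 change together, and the path has a single stage. What does the carbon frame do meanwhile? It shows a bond order of 1.07 for C7-C3 at the transition state, a bond order of 1.49 for C6-C7 and a bond order of 1.84 for C6-O2.

Where on the way from reactant to product does this saddle point stand? By the average, the two forming and breaking bonds have made 53% of their change in bond order on average. As to its position, the blind forecast that the transition state would be late does not hold: this is a central transition state.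

How high is it, then? The convention comes before the number: what follows is electronic energy at ωB97M-V/def2-TZVP on geometries from B3LYP-D3(BJ)/def2-SVP in the gas phase wherever nothing else is named, with each barrier counted from the minimum at the reactant end of the path. The two minima are separated by a 26.8 kcal/mol reaction energy in electronic energy between the minima at the two ends of the path at ωB97M-V/def2-TZVP//B3LYP-D3(BJ)/def2-SVP in the gas phase. The climb to the saddle point is a barrier in electronic energy above the minimum at the reactant end of the path at ωB97M-V/def2-TZVP//B3LYP-D3(BJ)/def2-SVP in the gas phase that comes to 47.3 kcal/mol. Against this figure, the blind forecast of 38.0 kcal/mol for the barrier in electronic energy above the minimum at the reactant end of the path at ωB97M-V/def2-TZVP//B3LYP-D3(BJ)/def2-SVP in the gas phase was 9.3 kcal/mol too low.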